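The question: for `CCOC(=O)C[S:1]C.N#C[CH2:2][Br:4]>>CCOC(=O)C[S@@+:1](C)[CH2:2]C#N.[Br-:4]`, how high is the barrier, how long are the two changing bonds at the transition state, and what does that transition state look like?

The forecaster pictured the sulfur lone pair attacking C2 and pushing out the bromide. As drawn, from left to right, this step is a bimolecular alkylation of a sulfide by an alkyl halide to a sulfonium salt. Partner A is `CCOC(=O)C[S:1]C`, which bears S1, and partner B is `N#C[CH2:2][Br:4]`, which bears C2 and Br4. In the drawing, S1 carries a methyl group and a methylene that bears the ester group, while C2 carries the cyano group and the bromine. S1-C2 forms and C2-Br4 breaks, so S1 ends up bonded to three carbon atoms with a formal positive charge.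

The forecaster reasoned that the cyano group would make C2 a stronger electrophile. It also reasoned that bromide would be a good leaving group. The forecaster thought that the ester group would make the sulfur a somewhat weaker nucleophile than a simple dialkyl sulfide. It still judged sulfur to be a soft donor, well matched to the soft carbon-bromine electrophile. From these points the forecaster expected a barrier lower than that of an unactivated alkyl bromide. For the geometry, the forecaster expected both S1-C2 and C2-Br4 to be stretched well beyond their equilibrium values at the transition state. The forecaster judged that the relative degrees of stretching would be similar. The forecaster concluded that the transition state would be central.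

Now to the calculation. The frontier orbitals open the account, with the HOMO of partner A at -6.5 eV at B3LYP-D3(BJ)/ma-def2-SVP (with p functions on hydrogen) and the LUMO of partner B at -1.8 eV at B3LYP-D3(BJ)/ma-def2-SVP (with p functions on hydrogen). Set side by side, the gap from the HOMO of partner A to the LUMO of partner B at B3LYP-D3(BJ)/ma-def2-SVP (with p functions on hydrogen), 4.7 eV, is smaller than the gap from the HOMO of partner B to the LUMO of partner A at B3LYP-D3(BJ)/ma-def2-SVP (with p functions on hydrogen), 7.5 eV.

The lengths come next. Two values frame the question: C2-Br4 at 1.98 Å at the reactant end of the path and S1-C2 at 1.83 Å at the product end of the path. The optimised saddle point has S1-C2 at 2.42 Å at the transition state. The forecast of 2.35 Å for S1-C2 is 0.07 Å shorter than the calculated value and counts as a hit. The bond to the leaving bromine stands in the same structure with C2-Br4 at 2.57 Å. The forecast of 2.45 Å for C2-Br4 is 0.12 Å shorter than the calculated value and counts as a hit. The three reacting atoms are arranged with an angle S1-C2-Br4 of 170° at the transition state.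

Energy is the second part of the answer. The level is ωB97M-V/def2-TZVP//B3LYP-D3(BJ)/ma-def2-SVP (with p functions on hydrogen) in a conductor-like polarizable continuum model of acetonitrile and the energies are given in electronic energy, unless something else is named; a barrier is counted from the separated molecules; the geometries were optimised in that medium too. The balance between the two sides of the equation is a reaction energy in electronic energy between the separate, relaxed molecules of the two sides at ωB97M-V/def2-TZVP//B3LYP-D3(BJ)/ma-def2-SVP (with p functions on hydrogen) in a conductor-like polarizable continuum model of acetonitrile that comes to 1.5 kcal/mol. For the climb to the saddle point, the calculation gives a barrier of 20.4 kcal/mol in electronic energy above the separated molecules at ωB97M-V/def2-TZVP//B3LYP-D3(BJ)/ma-def2-SVP (with p functions on hydrogen) in a conductor-like polarizable continuum model of acetonitrile. The blind forecast of 16.0 kcal/mol for the barrier in electronic energy above the separated molecules at ωB97M-V/def2-TZVP//B3LYP-D3(BJ)/ma-def2-SVP (with p functions on hydrogen) in a conductor-like polarizable continuum model of acetonitrile lies 4.4 kcal/mol under the calculated value.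

The third part concerns the electronic look of the saddle point. The bond orders are of Wiberg's kind, in the IAO basis and the charges are IAO charges, at B3LYP-D3(BJ)/ma-def2-SVP (with p functions on hydrogen). The two changing bonds appear as S1-C2 with a bond order of 0.42 at the transition state and C2-Br4 with a bond order of 0.40. Charges on the sulfur can be read in pairs, S1 with a charge of 0.09 e at the reactant end of the path against S1 with a charge of 0.39 e at the transition state. The bromine gives a second pair, Br4 with a charge of -0.04 e at the reactant end of the path against Br4 with a charge of -0.58 e at the transition state. Counted by whole molecules, partner A has given up 0.45 e of charge at the transition state, and partner B has taken up 0.45 e of charge at the transition state.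

On the progress of each bond, S1-C2 stands at 44% of its change in bond order at the transition state, and C2-Br4 stands at 60% of its change in bond order. The two forming and breaking bonds have made 52% of their change in bond order on average, and the structure has a synchronicity of 0.85 at the transition state. Along the path the bonds change in one stage. The blind forecast that the transition state would be central holds: this is a central transition state.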